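I need two new bonds in `C[C:3]#[N+:1][CH2-:7].C[C:8](C(F)(F)F)=[CH2:6]>>C[C:3]1=[N:1][CH2:7][CH2:6][C@:8]1(C)C(F)(F)F`: C3-C8 and C7-C6. No bond is drawn as breaking, C3-N1 drops to a double bond, and C8-C6 drops to a single bond. As drawn, from left to right, this step is a 1,3-dipolar cycloaddition of a nitrile ylide to an alkene.

I read the structures one at a time. The left partner is `[CH2-:7][N+:1]#[C:3]C`. C3 carries a methyl group and is triply bonded to N1. N1 bears the formal positive charge. N1 is also bonded to C7, a methylene carbon with the formal negative charge. The right partner is `[CH2:6]=[C:8](C)C(F)(F)F`. C6 is its methylene end. C8 is the other alkene carbon, and it carries a methyl group and a trifluoromethyl group. So C7 bonds to C6, and C3 bonds to C8.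

Now I check the result. The product `C[C:3]1=[N:1][CH2:7][CH2:6][C@:8]1(C)C(F)(F)F` has a five-membered ring. I walk round it: C3, N1, C7, C6, C8, and back to C3. C3 keeps its methyl group. C7 now stands between N1 and C6. C6 stands between C7 and C8. C6 and C7 each carry two hydrogens on both sides of the arrow. C8 has four carbon neighbours: C3, C6, the methyl carbon and the trifluoromethyl carbon. It is drawn as a stereocentre. The formal charges on N1 and C7 are gone.

That settles the drawing. Now I fix my terms for the numbers. What follows is electronic energy at B3LYP-D3(BJ)/def2-SVP in the gas phase wherever nothing else is named, with each barrier counted from the complex of the two partners. By bond order is meant the Wiberg bond order in the IAO basis, by charge the IAO charge.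

I move on to the path. The atoms to watch are C3 and C8, and C7 and C6. 25% of the way along the stretch of the path in which the bonds change the electronic energy at B3LYP-D3(BJ)/def2-SVP in the gas phase lies 3.9 kcal/mol above the complex of the two partners; C3-C8 measures 2.62 Å (bond order 0.10), C7-C6 measures 2.74 Å (0.12).

Where does the transition state lie? The transition state lies at 40% of the stretch of the path in which the bonds change.

How high is that point? The calculation gives a 4.9 kcal/mol barrier above the complex of the two partners, in electronic energy at B3LYP-D3(BJ)/def2-SVP in the gas phase. Beside it stands a 6.3 kcal/mol barrier above the complex of the two partners, in electronic energy at ωB97M-V/def2-TZVP//B3LYP-D3(BJ)/def2-SVP in the gas phase.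

How far have the two forming bonds come there? Early or late is judged here by the bond orders: on average the two forming bonds have come 22% of their way at the transition state (early under 40%, late over 60%), which makes it early; the place on the way, in per cent of the stretch, is a second measure. The path runs in one stage.

I go back to the atoms C3 and C8, and C7 and C6. 75% of the way along the stretch of the path in which the bonds change the electronic energy at B3LYP-D3(BJ)/def2-SVP in the gas phase lies 19.7 kcal/mol below the complex of the two partners; C3-C8 measures 2.08 Å (bond order 0.65), C7-C6 measures 1.91 Å (0.81). At 75% of that stretch the path is not yet at its end: the energy there lies 47.7 kcal/mol above the minimum at the product end of the path. The computed step has a reaction energy of -67.4 kcal/mol between the minima at the two ends of the path, in electronic energy at B3LYP-D3(BJ)/def2-SVP in the gas phase. B3LYP-D3(BJ)/def2-SVP puts this step's reaction energy too high: on the same geometries ωB97M-V/def2-TZVP gives -75.4 kcal/mol.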